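`C[C:4](=[O:1])[C:6](C1OCCO1)=[C:2]=[O:3].FC(F)(F)[CH:8]=[O:5]>>C[C:4]1=[C:6](C2OCCO2)[C:2](=[O:3])[O:5][C@@H:8](C(F)(F)F)[O:1]1`

`C[C:4](=[O:1])[C:6](CC#N)=[C:2]=[O:3].FC(F)(F)[CH:8]=[O:5]>>C[C:4]1=[C:6](CC#N)[C:2](=[O:3])[O:5][C@@H:8](C(F)(F)F)[O:1]1`

Taken from left to right as drawn, the one reaction is a [4+2] cycloaddition of an alpha-oxoketene with a carbonyl compound to a 1,3-dioxin-4-one and so is the other.

The 1,3-dioxolan-2-yl member and the cyanomethyl member differ in one group, the one on C6. In the 1,3-dioxolan-2-yl member, C6 carries a five-membered ring with two oxygen atoms, joined through the ring carbon between them; in the cyanomethyl member, it carries a methylene carbon that bears a cyano group. On the left-hand side of each reaction stand two molecules. One is an open chain in which a methyl group sits on the ketone carbon C4, double-bonded to O1; C4 is joined to C6, C6 is double-bonded to C2, and C2 is double-bonded to O3. The other, shared by both members, is an aldehyde whose carbonyl carbon C8, double-bonded to O5, bears a trifluoromethyl group. On the right-hand side of each reaction stands one molecule, built on a six-membered ring that holds two oxygen atoms. Two bonds form, O1-C8 and C2-O5, and they close that ring through C4, C6, C2, O5, C8 and O1. No pair of atoms joined on the left-hand side stands apart on the right-hand side: O1-C4, C6-C2 and C8-O5 each drop to a single bond, and C4-C6 rises to a double bond. The changed group sits on C6 on both sides, and C6 is an atom whose bonds change, through C4-C6 and C6-C2. Neither new bond ends on C6; its neighbour C2 is one end of C2-O5.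

For both members the reaction energy is taken between the separate, relaxed molecules of the two sides, right-hand side less left-hand side; reactants and products keep their gas-phase structures, and the solvent model is applied to these in a single-point calculation; lower means further towards the negative; at 1.0 kcal/mol or less apart, two reaction energies are too close to call; the four reaction energies are electronic energies, computed at B3LYP-D3(BJ)/def2-SVP.

The 1,3-dioxolan-2-yl member's reaction energy in the gas phase amounts to -34.7 kcal/mol, the cyanomethyl member's to -37.5 kcal/mol; the difference comes to 2.8 kcal/mol, and the lower value belongs to the cyanomethyl member.

In a conductor-like polarizable continuum model of toluene the 1,3-dioxolan-2-yl member shows a reaction energy of -34.0 kcal/mol, the cyanomethyl member one of -36.6 kcal/mol; the difference comes to 2.6 kcal/mol, and the lower value belongs to the cyanomethyl member.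

On paper, the cyanomethyl member's reaction forwards and the 1,3-dioxolan-2-yl member's backwards add up to an exchange, whose energy is the cyanomethyl member's reaction energy less the 1,3-dioxolan-2-yl member's.

The 1,3-dioxolan-2-yl member's reaction energy shifts by +0.7 kcal/mol between the gas phase and the conductor-like model of toluene; the cyanomethyl member's shifts by +0.9 kcal/mol; the difference between the two changes by 0.2 kcal/mol, from -2.8 kcal/mol to -2.6 kcal/mol.

From 468 reactions of this class 824 pairs were formed and counted: one reaction energy shifts by 0.9 kcal/mol and a pair's difference by 0.3 kcal/mol (median sizes); in eight pairs out of ten the difference changes by 0.6 kcal/mol at most; a lower member is named in the gas phase in 551 pairs; in the conductor-like model of toluene that member stays lower in 524, gives way in none, and the call is too close in 27; this pair is part of that count.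

For a pair of the class that was not counted, no correction is applied: the difference in the gas phase is taken over in the conductor-like model of toluene, and eight times out of ten that misses by 0.6 kcal/mol or less; the ranking is kept in 524 of 551 ranked pairs; the 0.3 kcal/mol of a difference compares with 0.9 kcal/mol for a reaction energy on its own: at least double; whether the continuum model is right in itself, these counts do not say.

For this pair the rule is off by 0.2 kcal/mol, a miss within the 0.6 kcal/mol that covers eight pairs in ten; the ranking is the same both times: the cyanomethyl member lies lower in the gas phase and in the conductor-like model of toluene.

How often such an estimate holds was counted on some computed cases of the class; for further cases it may hold less often.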